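`[CoH:1]<-1(<-[C-]#[O+])(<-[C-:2]#[O+])(<-[CH:4](Cn2cc(nn2)/C=C\c2sccc2)=[CH2:3]1)<-[P:5](c1ccccc1)(c1ccccc1)c1ccccc1`

Next to the cobalt sit the hydride H1 and the side-on alkene C3-C4, and C4 carries a side chain with a triazole ring and a thiophene ring. The step runs `[CoH:1]<-1(<-[C-]#[O+])(<-[C-:2]#[O+])(<-[CH:4](Cn2cc(nn2)/C=C\c2sccc2)=[CH2:3]1)<-[P:5](c1ccccc1)(c1ccccc1)c1ccccc1>>[Co:1]([C@H:4](Cn1nnc(c1)/C=C\c1sccc1)[CH3:3])(<-[C-:2]#[O+])(<-[C-]#[O+])<-[P:5](c1ccccc1)(c1ccccc1)c1ccccc1`. The step is a hydride shift from cobalt to the end carbon of a bound alkene. In the starting complex Co1 holds triphenylphosphine and two carbon monoxide ligands. C3-H1 forms, and Co1-H1 and Co1-C3 pass into an agostic contact. The neural network potential OrbMol v2 supplied both energies and geometries; OrbMol v2 approximates ωB97M-V/def2-TZVPD, and a small network trained at this level on like steps corrected both geometries and energies. All three points were computed with paired spins, as a singlet.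

The forecaster had the drawing, the kind of step, the method and a note on the starting form, and no number. The forecaster counted a full electron shell at cobalt and reasoned that moving H1 onto C3 left a secondary alkyl on an electron-poor metal, a loss only partly repaid by the new carbon-hydrogen bond. It expected an agostic contact from the new methyl group or a neighbouring hydrogen to offset the lost side-on hold, and it judged that the branched alkyl beside the phosphine cost some energy while the relaxing start gave some back, leaving the net change slightly uphill. It reasoned that the carbonyls made the hydride less hydridic, yet the phosphine enriched the metal and the cobalt-hydrogen bond was weak, which made the migration itself easy. It then added a turning cost, judging that the alkene lay out of line with the cobalt-hydrogen bond and had to rotate first, and a little more for pressure from P5 beside H1. It expected the remote triazole and thienyl groups to matter little. At the saddle it expected a tight arrangement, with H1 still largely on the metal, the cobalt-hydrogen bond stretched only modestly and the new bond to C3 still long.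

Gas-phase electronic energy is meant, measured from the starting form. The calculation found a saddle point 10.9 kcal/mol above the start. One starting conformer lies behind the barrier. On the barrier the forecaster said 12.0 kcal/mol, which is 1.1 kcal/mol too high. The alkene starts turned across the bond from Co1 to H1 and has not fully lined up at the saddle point. Zero-point energy is not part of the electronic energies, and a hydrogen moves in this step. The end lies 1.8 kcal/mol below the start. The profile also gives 12.7 kcal/mol for the reverse step. The guess for end minus start, 2.0 kcal/mol, ended up 3.8 kcal/mol too high. The drawing omits it, but at the end H1 and C3 are still held by Co1, an agostic contact.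

At the transition state C3-H1 is 1.63 Å, in the second minimum 1.16 Å. On C3-H1 at the saddle point the forecaster offered 1.68 Å, which is 0.05 Å too long. Co1-H1 comes to 1.48 Å in the transition state, against 1.47 Å in the first minimum and 1.75 Å in the second minimum. On Co1-H1 at the saddle point the forecaster gave 1.54 Å, which is 0.06 Å too long. At the transition state Co1-C3 comes to 2.06 Å; it is 2.03 Å in the first minimum and 2.20 Å in the second minimum. C4-C3 reads 1.42 Å in the transition state, against 1.40 Å in the first minimum and 1.50 Å in the second minimum. At the transition state Co1-C4 is 2.03 Å, in the second minimum 1.95 Å. On Co1, P5 starts beside H1, and at the end it still stands beside H1. One arrangement of the ligands was computed. No other reactive group of the molecule was tested. Just this one step of the cycle was computed. The drawing fixed which carbon ends on cobalt, and the calculation did not choose it.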